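Reading the step as drawn, `CC[CH2:5]/[CH:11]=[CH:3]\[CH:8]=[CH:4]/[C:9](C(=O)OC)=[CH2:1]>>CC\[CH:5]=[CH:11]/[CH:3]=[CH:8]\[CH:4]=[C:9](\C(=O)OC)[CH3:1]`, an ethyl group sits on C5, and the methyl ester group sits on C9, right next to the methylene end C1. As drawn, from left to right, this step is a [1,7]-sigmatropic hydrogen shift.

The reactant is an open chain of seven carbons, C5, C11, C3, C8, C4, C9 and C1 in that sequence, with the ethyl and ester groups as its two branches. Three double bonds alternate with single bonds along it: C9-C1, C8-C4 and C11-C3. C5 is the saturated carbon at the other end of the chain from C1, and it bears two hydrogens, H5 being one of them, along with the ethyl group and C11. C1 bears two hydrogens and has its double bond to C9, the carbon that holds the ester group. Both inner double bonds are drawn cis: C5 and C8 stand on the same side of C11-C3, and C3 and C9 on the same side of C8-C4. Neither structure has a formal charge.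

H5 changes carbon: the H5-C5 bond breaks and the H5-C1 bond forms. Along the chain, C9-C1, C8-C4 and C11-C3 each drop to a single bond, while C4-C9, C3-C8 and C5-C11 each rise to a double bond. The carbon skeleton stays whole, and no bond of the ester group changes. In the product, C1 is a methyl group on C9, so C9 bears that methyl, the ester group and a new double bond to C4. C5 bears one hydrogen, the ethyl group and a new double bond to C11. C5-C11 and C3-C8 are drawn cis, and across C4-C9 the ester group stands opposite C8.

On geometries from B3LYP-D3(BJ)/def2-SVP throughout: electronic energies in the gas phase, with barriers from the reactant at its lowest located minimum. 13.7 kcal/mol at B3LYP-D3(BJ)/def2-SVP, 16.2 kcal/mol at B3LYP-D3(BJ)/def2-TZVP: this step's barrier moves by +2.5 kcal/mol between the two. For that change the class's median is +2.2 kcal/mol over 210 steps computed alike; eight of ten lie between +1.7 kcal/mol and +2.8 kcal/mol; this step lies inside that span. In eight of ten or more of these steps the class's median, added to the barrier at B3LYP-D3(BJ)/def2-SVP, gave the barrier at B3LYP-D3(BJ)/def2-TZVP to within 0.6 kcal/mol: on a next step of the class computed alike allow for that much. For this step the sum is 15.9 kcal/mol and the barrier at B3LYP-D3(BJ)/def2-TZVP 16.2 kcal/mol: 0.3 kcal/mol apart, within the allowance; with nothing added the two barriers lie 2.5 kcal/mol apart; this step is one of the 210 steps counted.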